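At the reactant end of the path two separate molecules stand side by side, with every bond still as drawn. One is `Cl[C:9]#[N+:3][O-:2]`, a chain in which a chlorine sits on C9, C9 is drawn with a triple bond to N3, and N3 carries O2; the formal charges are positive on N3 and negative on O2. The other is `CC(=O)/[CH:8]=[CH:1]/C(C)C`, in which the double bond C1-C8 has an acetyl group on C8 and an isopropyl group on C1. The product is `CC(=O)[C@H:8]1[O:2][N:3]=[C:9](Cl)[C@@H:1]1C(C)C`. Its ring has five members: O2, N3, C9, C1 and C8.

Reading the two ends against each other gives the bonds that must change. C9-C1 forms and O2-C8 forms. The bond C9-N3 drops to a double bond, and C1-C8 drops to a single bond. At the transition state the reacting atoms form a ring of five atoms, with the carbonyl of the acetyl group s-cis to the double bond C1-C8.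

The drawing leaves several matters open. Where on the path does the transition state lie? How high is it? Do the two new bonds close together or one after the other? Does the path pass through one stage or through several?

Two conventions are needed for what comes next. For the energies, the level is B3LYP-D3(BJ)/def2-SVP in the gas phase and the energies are given in electronic energy, unless something else is named; a barrier is counted from the complex of the two partners. For the bonds, the bond orders are of Wiberg's kind, in the IAO basis and the charges are IAO charges.

The place to look near the start of the stretch is the pair of gaps that have to close, from C9 to C1 and from O2 to C8. In the computed path, at 4% of the stretch of the path in which the bonds change the electronic energy at B3LYP-D3(BJ)/def2-SVP in the gas phase is 5.5 kcal/mol above the complex of the two partners, with C9-C1 at 2.53 Å (bond order 0.07), O2-C8 at 2.66 Å (0.05).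

The next thing to locate is the top of the profile. By the calculation, the transition state comes at 25% of the stretch of the path in which the bonds change. As to its character, judged by how far the bond changes have come, the transition state is early. The height of this saddle point comes out as an 8.1 kcal/mol barrier in electronic energy above the complex of the two partners at B3LYP-D3(BJ)/def2-SVP in the gas phase. Single-point energies on the same geometries yield an 11.8 kcal/mol barrier in electronic energy above the complex of the two partners at ωB97M-V/def2-TZVP//B3LYP-D3(BJ)/def2-SVP in the gas phase.

Beyond the top, the same two contacts remain the things to watch, now on the product side of the profile, where the ring takes on the lengths of ordinary bonds. There, at 76% of the stretch of the path in which the bonds change the electronic energy at B3LYP-D3(BJ)/def2-SVP in the gas phase is 19.3 kcal/mol below the complex of the two partners, with C9-C1 at 1.61 Å (bond order 0.90), O2-C8 at 1.95 Å (0.64).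

The question of the number of stages has a direct answer: the path has a single stage. What remains is the sequence of the two new bonds, which the calculation settles from the course of the bond orders: along the path O2-C8 lags behind C9-C1.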